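`[Pd+:7]([c:3]1n[nH]c(c2[nH]c[n:6]c12)=O)(<-[P:4](C1CCCCC1)(C1CCCCC1)c1c(cccc1)-c1c(cccc1OC)OC)<-[OH:8][B-:2](O)([c:5]1cccs1)[OH:1]`

On both sides of the step, Pd7 keeps C3 of the fused heterocycle, its phosphine and O8, and O8 stays on B2. Here is the step: `[Pd+:7]([c:3]1n[nH]c(c2[nH]c[n:6]c12)=O)(<-[P:4](C1CCCCC1)(C1CCCCC1)c1c(cccc1)-c1c(cccc1OC)OC)<-[OH:8][B-:2](O)([c:5]1cccs1)[OH:1]>>[Pd:7](<-[OH:8][B:2](O)[OH:1])([c:3]1n[nH]c(=O)c2c1[n:6]c[nH]2)([c:5]1sccc1)<-[P:4](C1CCCCC1)(C1CCCCC1)c1ccccc1-c1c(cccc1OC)OC` What happens here is an aryl transfer from boron to palladium (a transmetalation). In the start, Pd7 carries those groups, and B2 carries the thienyl group through C5 along with its hydroxyl oxygens. Both energies and geometries were computed with a neural network potential named OrbMol v2. The phosphine is dimethoxybiphenylyl dicyclohexylphosphine, bound through P4. The drawing leaves it out, but C5 bridges B2 and Pd7 from the start. Only this step of the coupling was computed, starting from the bound boronate.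

With only the drawing in hand, the forecaster took the start for a neutral zwitterion, with cationic Pd7 holding the borate through O8 and C5 already leaning into the open site opposite P4. That contact looked like organization already paid for, with the ring through Pd7, O8, B2 and C5 preassembled. The electron-rich thienyl ring and the polarizing anionic boron suggested that C5 would slide easily to the electrophilic metal, and the main cost seemed to be stretching a carbon–boron bond already weakened by the metal, which pointed to a modest barrier. Along the path, the forecaster pictured the thienyl ring tilting until its pi face gave way to a sigma bond, while B2 moved from tetrahedral toward trigonal, O8 stayed on as a weak donor, and the phosphine and heterocycle stood by. The step looked clearly downhill, as charge separation vanished in the gas phase, a strong palladium–carbon bond formed and boron gained oxygen pi donation, with the weaker hold on O8 offsetting part of this. The forecaster placed the saddle fairly early to central.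

Now for the calculation. The scale is gas-phase electronic energy, from the first minimum. The climb from that zero is a barrier of 12.6 kcal/mol. The path was traced from one starting conformer. The guess of 9.0 kcal/mol for the barrier was 3.6 kcal/mol too low. The step ends 6.6 kcal/mol below its start. The guess for end minus start, -14.0 kcal/mol, proved 7.4 kcal/mol too low. The end form then faces a return barrier of 19.2 kcal/mol. The potential imitates ωB97M-V/def2-TZVPD.

On to the geometry. Around Pd7, C5 faces P4 and O8 faces C3 in the transition structure. The angle C3-Pd7-O8 is 173° in the form it leaves, 161° at the transition state and 155° in the form it reaches. In the form it leaves the angle C3-Pd7-C5 is 108°, at the saddle point 93°, in the form it reaches 84°. Pd7-P4 is 2.26 Å in the form it leaves, 2.29 Å at the transition state and 2.38 Å in the form it reaches. B2-O8 moves from 1.52 Å through 1.47 Å in the transition state to 1.39 Å. Keep an eye on H1, on an oxygen of B2, and N6, in the heterocycle on C3. In the form it leaves the distance H1···N6 is 6.4 Å, at the saddle point 2.5 Å, in the form it reaches 2.0 Å. The bond Pd7-C5 is completed, and C5-B2 is lost. Pd7-C5 goes from 2.36 Å in the form it leaves to 2.16 Å in the transition structure and to 2.03 Å in the form it reaches. On the forming bond at the transition state the forecaster said 2.25 Å, which is 0.09 Å too long. C5-B2 is 1.66 Å in the form it leaves and 1.93 Å at the saddle point. The guess of 1.88 Å for the breaking bond at the saddle point came out 0.05 Å too short.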